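`N#C[CH2:9][CH2:5][CH2:8][OH:7]`

Three bonds have to break and one has to form in this fragmentation: C9-H9 breaks, C8-C5 breaks and O7-H7 breaks, while H7-H9 forms. The reactant `N#C[CH2:9][CH2:5][CH2:8][OH:7]` is an open chain with a cyano group on C9 and a hydroxyl group, O7 with H7, on C8; the methylene carbon C5 lies between C9 and C8. As the chain comes apart, C5-C9 rises to a double bond and O7-C8 rises to a double bond. The products are three molecules: `[CH2:5]=[CH:9]C#N`, `[H][H]` and `[CH2:8]=[O:7]`. At the saddle point the reacting atoms form a ring of six atoms, made up of H7, H9, C9, C5, C8 and O7.

The case is taken up for a question of method. The saddle point and the minima on both sides of it were optimised at B3LYP-D3(BJ)/def2-SVP, and every other level discussed is a single point on those structures. How high is the barrier at the level of the optimisation? What does each of the other levels give for the same saddle point? By how much does each differ from the level that supplied the structures? A convention is needed at this point: unless something else is named, an energy here is an electronic energy at B3LYP-D3(BJ)/def2-SVP in the gas phase, and a barrier is counted from the minimum at the reactant end of the path.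

For the barrier itself, keeping the structures of the saddle point and of the minima on both sides as B3LYP-D3(BJ)/def2-SVP gave them, the barrier in electronic energy above the minimum at the reactant end of the path in the gas phase is 86.2 kcal/mol at B3LYP-D3(BJ)/def2-SVP, 87.8 kcal/mol at B3LYP/def2-SVP, 96.3 kcal/mol at M06-2X/def2-TZVP and 96.5 kcal/mol at ωB97M-V/def2-TZVP.

The reaction energies belong to a separate paragraph. The level of the optimisation yields a 50.4 kcal/mol reaction energy in electronic energy between the minima at the two ends of the path at B3LYP-D3(BJ)/def2-SVP in the gas phase. With the dispersion term left out, the result is a 48.9 kcal/mol reaction energy in electronic energy between the minima at the two ends of the path at B3LYP/def2-SVP//B3LYP-D3(BJ)/def2-SVP in the gas phase. The next level in the series has a 54.7 kcal/mol reaction energy in electronic energy between the minima at the two ends of the path at M06-2X/def2-TZVP//B3LYP-D3(BJ)/def2-SVP in the gas phase. The remaining level assigns the step a 53.9 kcal/mol reaction energy in electronic energy between the minima at the two ends of the path at ωB97M-V/def2-TZVP//B3LYP-D3(BJ)/def2-SVP in the gas phase.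

What remains is the set of differences against the level of the optimisation, in the same order. As for the dispersion term, at B3LYP-D3(BJ)/def2-SVP, in electronic energy, the D3(BJ) dispersion term lowers the barrier, counted from the minimum at the reactant end of the path, by 1.6 kcal/mol. For the second comparison, going from B3LYP-D3(BJ)/def2-SVP to M06-2X/def2-TZVP//B3LYP-D3(BJ)/def2-SVP, in electronic energy in the gas phase, raises the barrier, counted from the minimum at the reactant end of the path, by 10.1 kcal/mol. For the third, going from B3LYP-D3(BJ)/def2-SVP to ωB97M-V/def2-TZVP//B3LYP-D3(BJ)/def2-SVP, in electronic energy in the gas phase, raises the barrier, counted from the minimum at the reactant end of the path, by 10.3 kcal/mol.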